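On seeing `[O-][N+:2]([O-])=[CH:4]c1ccncc1.[CH2:6]=[O:5]>>O=[N+:2]([O-])[C@@H:4](c1ccncc1)[CH2:6][O-:5]`, the forecaster reasoned that C4 would act as the nucleophilic carbon of a nitronate anion and would attack the carbonyl carbon C6. The step drawn here, read from left to right, is an addition of a nitronate to an aldehyde, the carbon-carbon step of the Henry reaction. Partner A is `[O-][N+:2]([O-])=[CH:4]c1ccncc1`, which bears N2 and C4, and partner B is `[CH2:6]=[O:5]`, which bears O5 and C6.

As drawn, C4 is bonded to N2 of the nitro group, to the pyridine ring and to one hydrogen, and C4-N2 is drawn as a double bond. C6 carries two hydrogens and a double bond to O5. One new bond forms, C4-C6. C4-N2 drops to a single bond, C6-O5 drops to a single bond, and one bond from N2 to oxygen rises to a double bond. On the right-hand side the negative charge stands on O5, and C4 bears the nitro group, the ring, C6 and one hydrogen. Each side carries one net negative charge.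

The forecaster reasoned that the nitro group and the ring would both share the negative charge at C4. It argued that the electron-poor ring in particular would make this nitronate a soft, tempered nucleophile. The forecaster expected C4 to give up that conjugation and to pyramidalize as the new bond formed. Formaldehyde should be about as reactive a carbonyl partner as exists, with no substituents to shield C6. The forecaster pictured its double bond becoming a single bond as the charge settled on O5. It reasoned that the alkoxide would hold a localized charge, and that this charge would be less stabilized than the delocalized charge of the nitronate. The step should therefore give up some delocalization, and it should come out only modestly downhill or near thermoneutral in a polar continuum. The forecaster concluded that this balance and the dispersed charge of the anion would fix the height of the barrier. It guessed a figure for that barrier above the separated molecules. The forecaster judged that the transition state would be central. It guessed a length for the forming C4-C6 bond from carbanion-carbonyl transition states.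

The calculation begins with the frontier orbitals of the two separate molecules. Partner A has the HOMO of partner A at -5.4 eV at B3LYP-D3(BJ)/ma-def2-SVP (with p functions on hydrogen) and the LUMO of partner A at -1.5 eV at B3LYP-D3(BJ)/ma-def2-SVP (with p functions on hydrogen). Partner B has the HOMO of partner B at -7.7 eV at B3LYP-D3(BJ)/ma-def2-SVP (with p functions on hydrogen) and the LUMO of partner B at -1.7 eV at B3LYP-D3(BJ)/ma-def2-SVP (with p functions on hydrogen). Which pairing of occupied and empty orbital offers the narrower gap? The gap from the HOMO of partner A to the LUMO of partner B at B3LYP-D3(BJ)/ma-def2-SVP (with p functions on hydrogen), 3.8 eV, is smaller than the gap from the HOMO of partner B to the LUMO of partner A at B3LYP-D3(BJ)/ma-def2-SVP (with p functions on hydrogen), 6.2 eV.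

The next question is where the charge stands once the partners have met at the saddle point. Bond orders are Wiberg bond orders in the IAO basis and charges are IAO charges, at B3LYP-D3(BJ)/ma-def2-SVP (with p functions on hydrogen). Partner A has given up 0.49 e of charge at the transition state, and partner B has taken up 0.49 e of charge at the transition state. At the carbon of the nitronate, the path has C4 with a charge of -0.20 e at the reactant end of the path and C4 with a charge of -0.14 e at the transition state. At the carbon of the carbonyl group, it has C6 with a charge of 0.16 e at the reactant end of the path and C6 with a charge of 0.08 e at the transition state.

Geometry comes next, starting from the finished bond. The calculation has C4-C6 measuring 1.62 Å at the product end of the path. The optimised structure of the saddle point, with a single imaginary frequency of 341i cm-1, has C4-C6 measuring 1.89 Å at the transition state. The forecast of 2.05 Å for C4-C6 is 0.16 Å longer than the calculated value.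

How far have the bonds come at that structure? C4-C6 stands at 63% of its change in bond order. Three of the bonds that take part stand at a bond order of 0.54 for C4-C6, a bond order of 1.07 for C4-N2 and a bond order of 1.44 for C6-O5. The blind forecast that the transition state would be central does not hold: the transition state is late.

The energy of the step is the remaining question. Energies are given in electronic energy with zero-point energy at PBE0-D3(BJ)/def2-TZVP//B3LYP-D3(BJ)/ma-def2-SVP (with p functions on hydrogen) in a conductor-like polarizable continuum model of dimethyl sulfoxide, unless something else is named, and a barrier is counted from the separated molecules; the geometries were optimised in that medium too. For the step as a whole the calculation gives a reaction energy of 0.9 kcal/mol in electronic energy with zero-point energy between the separate, relaxed molecules of the two sides at PBE0-D3(BJ)/def2-TZVP//B3LYP-D3(BJ)/ma-def2-SVP (with p functions on hydrogen) in a conductor-like polarizable continuum model of dimethyl sulfoxide. The surrounding medium enters the barrier as well. Going from the gas phase to a conductor-like polarizable continuum model of dichloromethane at B3LYP-D3(BJ)/ma-def2-SVP (with p functions on hydrogen), both on the geometries optimised in a conductor-like polarizable continuum model of dimethyl sulfoxide, in electronic energy, raises the barrier, counted from the separated molecules, by 4.8 kcal/mol. Going from the gas phase to a conductor-like polarizable continuum model of dimethyl sulfoxide at B3LYP-D3(BJ)/ma-def2-SVP (with p functions on hydrogen), both on the geometries optimised in a conductor-like polarizable continuum model of dimethyl sulfoxide, in electronic energy, raises the barrier, counted from the separated molecules, by 5.6 kcal/mol.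

How high is the barrier itself? Keeping the structures of the saddle point and of the minima on both sides as B3LYP-D3(BJ)/ma-def2-SVP (with p functions on hydrogen) gave them, the barrier in electronic energy with zero-point energy above the separated molecules in a conductor-like polarizable continuum model of dimethyl sulfoxide is 4.6 kcal/mol at B3LYP-D3(BJ)/ma-def2-SVP (with p functions on hydrogen), 5.9 kcal/mol at M06-2X/def2-TZVP, 5.3 kcal/mol at ωB97M-V/def2-TZVP, 5.7 kcal/mol at ωB97X-D/def2-TZVP and 2.6 kcal/mol at PBE0-D3(BJ)/def2-TZVP. The blind forecast of 10.0 kcal/mol for the barrier in electronic energy with zero-point energy above the separated molecules at PBE0-D3(BJ)/def2-TZVP//B3LYP-D3(BJ)/ma-def2-SVP (with p functions on hydrogen) in a conductor-like polarizable continuum model of dimethyl sulfoxide lies 7.4 kcal/mol over the calculated value.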